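The reactants are `O=[CH:5]O` and `O[OH:9]`. In the acid, C5 carries a doubly bonded oxygen, a hydroxyl group and the hydrogen H5. In the peroxide, O9 carries the hydrogen H9 and is bonded to a second oxygen that bears a hydrogen of its own. The products are `O=[C:5](O)[O:9]O` and `[H][H]`. Setting the two sides next to each other gives the list of changes. C5-H5 breaks and O9-H9 breaks. C5-O9 forms and H5-H9 forms. The carbonyl oxygen and the hydroxyl group on C5 are drawn alike on both sides, and so is the oxygen-oxygen bond of the peroxide. The four reacting atoms close a ring of four atoms at the transition state.

From the structures alone, the forecaster reasoned that a four-membered arrangement aligns the orbitals of the breaking bonds poorly with the two new bonds, so that the barrier should be large. The forecaster pictured H5 as a hydride-like partner and H9 as a proton-like one. It reasoned that the electrophilic carbon could accept the incoming oxygen, and that the neighbouring hydroxyl oxygen would ease the cost by lone-pair donation. The forecaster expected C5-H5 to be stretched strongly, because H5 would have to move toward H9 before any bonding between the two hydrogens begins. The forecaster thought the O9-H9 bond to be the stiffer one and expected a smaller stretch for it. In loss of bond order, the forecaster expected C5-H5 to be further along than O9-H9.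

The RGD1 data set gives the saddle point and the energies: electronic energies at B3LYP-D3/TZVP in the gas phase, each side as the set optimised it, each molecule on its own. Ours, on the set's geometries, are the bond orders (Wiberg, IAO basis) and the IAO charges, at B3LYP-D3(BJ)/def2-SVP. The set assigned the saddle point to this reaction with a trained classifier, and it reports no path followed from it at a DFT level. The optimised saddle point has 0.99 Å for H5-H9 and 1.70 Å for C5-O9 and 1.49 Å for C5-H5 and 1.26 Å for O9-H9 at the transition state. For the bond from carbon to hydrogen, the forecast of 1.45 Å for C5-H5 was 0.04 Å too short, which counts as a hit. The forecast of 1.20 Å for O9-H9 was 0.06 Å too short, which counts as a hit. How far has each breaking bond come in bond order? In shares of the change, C5-H5 has made 58% of its change in bond order, and O9-H9 has made 55% of its change in bond order. Set side by side, the bond order of C5-H5 at the transition state, 0.37, and that of O9-H9, 0.39, are about the same. Concerning these two bonds, the blind forecast that C5-H5 would be further along than O9-H9 at the transition state does not hold: C5-H5 and O9-H9 are about equally far along at the transition state. The forming bonds come next: C5-O9 has made 53% of its change in bond order at the transition state, and H5-H9 has made 38% of its change in bond order. Between the two bonds to H5, C5-H5 is further along than H5-H9 at the transition state. Over the whole ring, on average the four forming and breaking bonds stand at 51% of their change in bond order at the transition state, and the saddle point is central. How high does this four-membered ring stand in energy? The calculation finds a 69.1 kcal/mol barrier above the separate reactants. On that height, the blind forecast of 75.0 kcal/mol for the barrier was 5.9 kcal/mol too high. The comparison of the two sides yields a reaction energy that comes to 2.0 kcal/mol. The back reaction, in which the hydrogen molecule meets the peroxy acid, faces a reverse barrier of 67.1 kcal/mol above the separate products.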